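Look at the drawing on the board: `c1(/[CH:8]=[CH:6]/C(O)=O)c(C2CC2)c2c(ccc(c2)O[C@H](c2c(Cl)ccc(c2Cl)F)C)nc1.[CH:5]1[CH:4]=[CH:2]C[CH:3]=1>>c1c(c(c(c(c1)F)Cl)[C@@H](Oc1ccc2c(c(C3CC3)c(cn2)[C@@H:8]2[C@H:2]3C[C@@H:3]([C@H:6]2C(=O)O)[CH:5]=[CH:4]3)c1)C)Cl`. On the left you have two molecules. The substrate carries two alkene carbons, C8 and C6, on a fused ring system that holds a nitrogen. C8 is the carbon joined to that ring, and C6 bears the carboxylic acid group. A cyclopropyl group sits on the ring carbon next to the one that bears C8. The cyclopentadiene has its double bonds at C2-C4 and C5-C3. What changes on the right? C8-C2 forms, and C6-C3 forms. C8-C6 becomes a single bond. C2-C4 and C5-C3 each drop to a single bond, and C4-C5 turns into a double bond.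

Read left to right, the step is a Diels-Alder reaction.

Now put yourself in the place of someone who has only these drawings. The forecaster saw the drawings, the changing bonds, the method and what was asked, but no number. What would such a reader say about the two new bonds? The forecaster reasoned that the carbonyl would polarise the alkene and leave C8 the more electrophilic end. That alone should make C8-C2 the more advanced bond. The forecaster argued that the fused ring would partly oppose this by stabilising developing charge at C8. It also expected the cyclopropyl group to twist the ring and hold back the approach of C2. The forecaster concluded that the two forming bonds should differ only moderately, with C8-C2 the shorter one.

And the height of the barrier? The forecaster reasoned that the acid group would make the parent system fairly reactive. It expected the conjugation lost from the alkene and the group near C8 to add to the barrier. It also expected attractive dispersion between the large substrate and the diene to take some of that back.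

Now turn to the calculation. A neural network potential named OrbMol v2 supplied both geometries and energies. The potential mimics ωB97M-V/def2-TZVPD. Energies and geometries both carry a correction from a small network trained on related steps at the potential's target DFT level. The scale is gas-phase electronic energy, from the isolated molecules.

So how high is the climb? The calculation shows a barrier that comes to 14.7 kcal/mol. The blind guess of 14.0 kcal/mol for the barrier lies 0.7 kcal/mol under the calculated value. A single starting conformer underlies the barrier.

How far apart do the two sides of the equation lie in energy? The computed answer is an energy of reaction of -25.5 kcal/mol, between the separate, relaxed molecules of the two sides.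

Next, look inside the saddle point. Bond orders (Wiberg) and charges were taken from GFN2-xTB. Which way has charge gone between the two molecules? The cyclopentadiene has given up electron density at the transition state, and the substrate has taken up electron density at the saddle point. Take the three bonds drawn double in the reactants: here you find a C8-C6 bond order of 1.41 in the transition structure, a C2-C4 bond order of 1.44 and a C5-C3 bond order of 1.46. The bond drawn single between the middle carbons of the diene shows a C4-C5 bond order of 1.41. The two forming bonds show a C8-C2 bond order of 0.34 and a C6-C3 bond order of 0.30.

What lengths do those two bonds reach once they are made? The calculation shows C8-C2 measuring 1.57 Å at the path's product end and C6-C3 at 1.57 Å at the path's product end.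

And what are their lengths at the saddle point? The optimised structure has C8-C2 measuring 2.17 Å in the transition state. The forecast of 2.17 Å for C8-C2 is exactly the calculated value. The other new bond appears as C6-C3 at 2.23 Å in the transition state. The guess of 2.30 Å for C6-C3 is 0.07 Å longer than the calculated value. The carbonyl group on the alkene lies away from the diene (exo), and the other approach is not told here.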